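What could the forecaster see? The two drawn molecules, the product, and the list of bonds that change. No energy, no length, no bond order. I start from the same place.

I name the players before anything else: partner A is `C[C:2](=[O:3])O`, which bears C2 and O3, and partner B is `[H]/N=[CH:9]/[N:4](N)N`, which bears N4 and C9. The whole step is `C[C:2](O)=[O:3].[H]/N=[CH:9]/[N:4](N)N>>[H]/N=[CH:9]/[O:3][C@:2](C)(O)[N:4](N)N`. I read the drawing. C2 is the carbonyl carbon of the acid, and it bears a methyl group and a hydroxyl group. O3 is the carbonyl oxygen. C9 is the carbon between the imine nitrogen and N4. N4 bears two amino groups.

Now the bonds. C2-N4 forms. O3-C9 forms. N4-C9 breaks. In the drawing C2-O3 drops to a single bond. C2 ends with four single bonds. C9 keeps its double bond to the imine nitrogen and now sits on oxygen. The reacting atoms are C2, O3, C9 and N4. They close a ring of four atoms at the saddle point.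

Next, what the forecaster made of this. The forecaster judged O3 a poor nucleophile toward C9. It reasoned that N4 could leave only once its lone pair was engaged toward C2. The forecaster thought that a four-membered cyclic arrangement would force poor orbital overlap, so it expected a high barrier. The forecaster reasoned that the step would spend a stabilised carbonyl group for a tetrahedral carbon, so it expected the product to lie above the reactants. From that it expected a transition state displaced toward the product. The breaking bond from N4 to C9 should then be strongly stretched there. The new bond from O3 to C9 should already be fairly short.

Now I go through the calculation, one item at a time. Geometry comes before energy. I take the breaking bond. It starts with N4-C9 at 1.37 Å at the reactant end of the path. At the saddle point the optimised structure has N4-C9 at 1.64 Å at the transition state. The forecast of 2.00 Å for N4-C9 was 0.36 Å too long.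

I move to the new bond at oxygen. The same structure shows O3-C9 at 1.66 Å. On this distance, the forecast of 1.82 Å for O3-C9 was 0.16 Å too long. For reference, the path ends with O3-C9 at 1.32 Å at the product end of the path.

The third bond of the ring had no committed length. I note it anyway: the saddle point has C2-N4 at 1.61 Å at the transition state.

Now the height. I fix the convention: the level is ωB97M-V/def2-TZVP//B3LYP-D3(BJ)/def2-SVP in the gas phase and the energies are given in electronic energy, unless something else is named; a barrier is counted from the separated molecules. What does the deformation cost? In the breakdown, the 35.1 kcal/mol of electronic energy to distort partner A, the 36.4 kcal/mol of electronic energy to distort partner B and the electronic interaction energy of -27.0 kcal/mol between them add up to the barrier of 44.5 kcal/mol in electronic energy above the separated molecules at B3LYP-D3(BJ)/def2-SVP in the gas phase. Then I check the methods against each other: keeping the structures of the saddle point and of the minima on both sides as B3LYP-D3(BJ)/def2-SVP gave them, the barrier in electronic energy above the separated molecules in the gas phase is 44.5 kcal/mol at B3LYP-D3(BJ)/def2-SVP, 44.6 kcal/mol at M06-2X/def2-TZVP and 44.4 kcal/mol at ωB97M-V/def2-TZVP. The value I commit to is a barrier of 44.4 kcal/mol in electronic energy above the separated molecules at ωB97M-V/def2-TZVP//B3LYP-D3(BJ)/def2-SVP in the gas phase. For the height of the step, the blind forecast of 42.0 kcal/mol for the barrier in electronic energy above the separated molecules at ωB97M-V/def2-TZVP//B3LYP-D3(BJ)/def2-SVP in the gas phase was 2.4 kcal/mol too low.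

One question is left: where on the path does the saddle point sit? I need a measure for that, and charges are IAO charges and bond orders are Wiberg bond orders in the IAO basis, at B3LYP-D3(BJ)/def2-SVP. I take the bonds one by one. C2-N4 stands at 71% of its change in bond order at the transition state. O3-C9 stands at 48% of its change in bond order. N4-C9 stands at 41% of its change in bond order. Over the set, the three forming and breaking bonds have made 53% of their change in bond order on average. As to the position of the saddle point, the blind forecast that the transition state would be late does not hold: the transition state is central.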